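Bonds to make and break in `CC(C)(C)[C:5]#[N+:9][S-:2].C[C:4]1=[CH:8]C1>>CC(C)(C)[C:5]1=[N:9][S:2][C@:4]2(C)C[C@H:8]12`: the two that form are C5-C8 and S2-C4, and the breaking falls on multiple bonds alone, C5-N9 and C8-C4. The step drawn here, read from left to right, is a 1,3-dipolar cycloaddition of a nitrile sulfide to an alkene. Two molecules stand on the left. The first has a carbon-nitrogen triple bond, C5-N9, with a tert-butyl group on C5, a formal positive charge on N9 and a formal negative charge on the terminal sulfur S2. The second is a methylcyclopropene, a three-membered carbon ring whose double bond is C8-C4; C4 bears the methyl group and C8 bears a hydrogen. One neutral molecule stands on the right, with both formal charges gone. C5-C8 joins the nitrile carbon to the ring carbon with the hydrogen, and S2-C4 joins the sulfur to the ring carbon with the methyl group. C5-N9 is a double bond on this side, and C8-C4 drops to a single bond. The new five-membered ring runs through C5, N9, S2, C4 and C8, and it shares C8-C4 with the three-membered ring. C4 and C8 are both drawn as stereocentres in the product. Everything here is at B3LYP-D3(BJ)/def2-SVP in the gas phase, the geometries and harmonic frequencies too; in this class two molecules become one; both reaction energies are taken between the separate, relaxed molecules of the two sides, the reactant side's energy being taken off the product side's. In electronic energy the reaction energy is -68.8 kcal/mol, with zero-point energy -64.6 kcal/mol: this step's correction comes to +4.2 kcal/mol. Zero-point energy is what vibrations hold even at absolute zero; one molecule made from two has more vibrations than the two had together. Over 22,029 computed steps of every class in which two molecules become one (up to 28 non-hydrogen atoms), the corrections centre on a median of +4.5 kcal/mol, with four in five between +3.4 kcal/mol and +5.6 kcal/mol; where no class is known, add 4.5 kcal/mol to the electronic reaction energy and keep a margin of 1.1 kcal/mol. That margin comes from the classes counted, most of them cycloadditions, and holds less often outside them. Among 792 counted steps of this class the median correction is +3.8 kcal/mol; +3.3 kcal/mol to +4.6 kcal/mol holds four in five; this step's own correction lies inside that range. The class's rule gives a further step's reaction energy with zero-point energy as its electronic reaction energy plus 3.8 kcal/mol, give or take 0.8 kcal/mol (how far that range reaches from its median); such a margin covers the correction alone and says nothing of how accurate either reaction energy is. This step by the coarser rule: -64.3 kcal/mol, against -64.6 kcal/mol from the calculation, a gap of 0.3 kcal/mol, inside that rule's margin of 1.1 kcal/mol. Worked with the class's median, -68.8 kcal/mol plus 3.8 kcal/mol comes to -65.0 kcal/mol, 0.4 kcal/mol from the computed -64.6 kcal/mol, inside the class's margin of 0.8 kcal/mol; on this step the rule by the count of molecules is the closer of the two.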